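How high is the barrier of the step `O(C(=O)N1[C@H](CCO1)n1c(=O)[nH:5][c:9](c(COCC=C)c1)=[O:3])Cc1ccccc1.C[OH:6]>>c1(COCC=C)cn(c([n:5][c:9]1[OH:3])=O)[C@@H]1N(C(OCc2ccccc2)=O)OCC1.C[OH:6]`, and how long are N5-H5 and H6-O6 at its transition state?

On seeing the structures, the forecaster reasoned that methanol would bridge N5 and O3 in a cyclic arrangement. It reasoned that H5 would move from N5 to O6 and H6 from O6 to O3 in one concerted double proton shift. The forecaster was shown the drawings, the bonds that change, the method and what was asked, and no number.

The relay should spare the step the cost of a direct shift between N5 and O3, so the barrier should be kept down. The forecaster argued that the main cost would be thermodynamic. It reasoned that the product would give up an amide-like carbonyl. The step should therefore be clearly uphill. The zero-point loss of the two stretching modes should then reduce the electronic barrier. The tightening of the cyclic structure should add only a small entropy penalty, since the two partners would be together beforehand. The forecaster judged that the groups away from N5 and O3 would be spectators.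

For the lengths, the forecaster reasoned that N5-H5 would be fairly acidic because its loss would leave a well-delocalised anion. It reasoned that methanol would be a very poor acid. The transition state should therefore lean toward a ring anion paired with a protonated methanol. H5 should be well advanced toward O6, and H6 should have left O6 somewhat less. The forecaster expected a mildly asynchronous shift that would remain concerted.

Now the structures as drawn. In the reactants H5 sits on N5 and H6 on O6 of the methanol. In the products the former H6 sits on O3 and the former H5 on O6.

In kind, the step is a proton shift from a nitrogen to the oxygen of the carbonyl group beside it, with methanol carrying the proton.

Both energies and geometries stem from OrbMol v2, a neural network potential. The potential imitates ωB97M-V/def2-TZVPD. A small network taught on related steps at the potential's target DFT level corrected each electronic energy.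

The measure is gas-phase free energy (low modes after Grimme, 298 K, 1 atm), from the two partners' complex.

The two sides of the step come first, and the calculation gives a reaction energy of 9.3 kcal/mol between the two end minima, where the products stay together as one complex. The step itself comes with a 15.0 kcal/mol barrier. The blind guess of 17.0 kcal/mol for the barrier came out 2.0 kcal/mol too high. The start is one located arrangement of the partners, in one conformer, which need not be the lowest.

Now the bonds that form, O3-H6 and H5-O6. H5-O6 at the saddle point, 1.16 Å, is shorter than O3-H6, 1.25 Å. The product side has an O3-H6 length of 1.00 Å at the path's end and H5-O6 measuring 0.98 Å at the path's end.

GFN2-xTB yielded the bond orders, of Wiberg's kind. The saddle point shows O3-H6 with a bond order of 0.37 at the transition state and H5-O6 with a bond order of 0.52. For the bonds that break, the same structure has N5-H5 with a bond order of 0.33 and H6-O6 with a bond order of 0.46. Around C9 it has N5-C9 with a bond order of 1.33 and C9-O3 with a bond order of 1.38.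

The question asked for two lengths, and the ring nitrogen supplies the first of them. The optimised structures give N5-H5 of length 1.02 Å at the reactant end of the path and N5-H5 measuring 1.35 Å at the saddle point. The guess of 1.30 Å for N5-H5 lay 0.05 Å too short.

The methanol oxygen supplies the other. Here the calculation returns H6-O6 at 0.97 Å at the path's reactant end and H6-O6 measuring 1.18 Å in the transition state. The forecast of 1.20 Å for H6-O6 came out 0.02 Å too long. Thermal terms come from the uncorrected potential.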